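`CC(=O)OC[C@:4]12[CH:5]=[CH:9][C@H:1]([CH2:8][CH2:7]1)[C:3](C#N)=[C:2]2C#N`

The bonds that have to break are C4-C7 and C1-C8, in this reaction: `CC(=O)OC[C@:4]12[CH:5]=[CH:9][C@H:1]([CH2:8][CH2:7]1)[C:3](C#N)=[C:2]2C#N>>CC(=O)OC[c:4]1[cH:5][cH:9][cH:1][c:3](C#N)[c:2]1C#N.[CH2:8]=[CH2:7]`.

As drawn, from left to right, this step is a retro-Diels-Alder loss of an alkene from a bicyclooctadiene to an arene.

The reactant, `CC(=O)OC[C@:4]12[CH:5]=[CH:9][C@H:1]([CH2:8][CH2:7]1)[C:3](C#N)=[C:2]2C#N`, has a bicyclic skeleton with C4 and C1 as its bridgeheads. Three bridges join these two atoms. One runs through C5 and C9, which share a double bond. A second runs through C2 and C3, which share another double bond. The third runs through C7 and C8, two methylene carbons joined by a single bond. C4 is bonded to C5, C2 and C7 and also carries an acetoxymethyl group, an acetate ester linked through a methylene carbon. C1 is bonded to C9, C3 and C8 and carries one hydrogen. C2 and C3 each carry a cyano group, and C5 and C9 each carry one hydrogen.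

The atoms C4, C5, C9, C1, C3 and C2 make up the benzene ring of the first product, `CC(=O)OC[c:4]1[cH:5][cH:9][cH:1][c:3](C#N)[c:2]1C#N`. In that ring the acetoxymethyl group stands on C4, next to the cyano group on C2, and the second cyano group stands on C3. C4-C5, C4-C2, C9-C1 and C1-C3 gain double-bond character. C5-C9 and C3-C2, drawn double in the reactant, become bonds of the benzene ring. C8-C7 rises to a double bond, the new bond on the product side, and these two carbons are the second product, ethene, `C=C`.

The geometries come from B3LYP-D3(BJ)/def2-SVP and stay the same at both levels; reaction energies are differences between the separate, relaxed molecules of the two sides; the comparison is of electronic energies in the gas phase.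

At B3LYP-D3(BJ)/def2-SVP this step's reaction energy is 3.1 kcal/mol; at B3LYP-D3(BJ)/def2-TZVP it is -3.7 kcal/mol: a shift of -6.8 kcal/mol; the reaction energy's sign turns between the two levels.

Within the class, over 149 counted steps, the shift has its median at -6.1 kcal/mol; -6.6 kcal/mol to -5.8 kcal/mol holds eight of ten; this step is among those counted and lies under that span.

With a further step of this class in hand, its reaction energy at B3LYP-D3(BJ)/def2-SVP less 6.1 kcal/mol stands for the one at B3LYP-D3(BJ)/def2-TZVP, give or take 0.5 kcal/mol (how far that span reaches from its median); what the margin covers is the shift's spread among the counted steps, not the error of either level.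

Applied to this step, the rule turns 3.1 kcal/mol into -3.0 kcal/mol (less 6.1 kcal/mol); the value computed at B3LYP-D3(BJ)/def2-TZVP is -3.7 kcal/mol; the two values lie 0.7 kcal/mol apart, outside the margin. This step's reaction energy is better taken from ωB97M-V/def2-TZVP, which on the same geometries gives +5.9 kcal/mol. In electronic energy the step is therefore uphill, not downhill.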